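Bonds to make in `C[C:8](C)=[C:2]=O.CC[C:5]#[C:9]C>>CC[C:5]1=[C:9](C)[C:2](=O)[C:8]1(C)C`: C8-C5 and C2-C9 form, and in exchange C8-C2 drops to a single bond and C9-C5 drops to a double bond. As drawn, from left to right, this step is a [2+2] cycloaddition of a ketene with an alkyne to a cyclobutenone. In the ketene, C2 is the central carbon, double-bonded to oxygen and to C8, and C8 carries two methyl groups. The alkyne is internal and unsymmetrical: C5 carries an ethyl group and C9 a methyl group. The drawing joins the dimethyl carbon C8 to the ethyl-bearing C5, and the carbonyl carbon C2 to the methyl-bearing C9. The new ring has four atoms, all carbon. Inside it, C2 carries the carbonyl oxygen and stands between C8 and C9. C8 ends up with four carbon neighbours: its two methyl groups, C2 and C5. Every hydrogen in the product sits on a methyl or ethyl group. Barriers are heights above the separated molecules; a solvent model enters by single points alone, on the geometries optimised in the gas phase; the level is B3LYP-D3(BJ)/def2-SVP throughout, and the kind of energy is electronic. In the gas phase this step's barrier is 16.9 kcal/mol; in a conductor-like polarizable continuum model of toluene it is 15.6 kcal/mol; that makes a shift of -1.3 kcal/mol. Looking at all 102 counted steps of this class, the barrier shifts by a median of -0.9 kcal/mol, in eight of ten steps by -1.5 kcal/mol to -0.2 kcal/mol; this step, itself counted, lies within that span. Where a further step of this class comes in, its barrier in the gas phase less 0.9 kcal/mol stands for the one in the conductor-like model of toluene, the margin being 0.7 kcal/mol, the farthest that the span runs from its median; that margin is on the change of medium alone; with 0.7 kcal/mol of margin on 0.9 kcal/mol, eight cases of ten share the sign of the shift, while its size runs from -1.5 kcal/mol to -0.2 kcal/mol: which way is settled, how far is not. Worked through for this step, 16.9 kcal/mol less 0.9 kcal/mol equals 16.0 kcal/mol, and the calculation in the conductor-like model of toluene has 15.6 kcal/mol, so that 0.4 kcal/mol lies between the two, inside the margin; had nothing been taken off, 1.3 kcal/mol would lie between the two.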